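Student: How close can somebody come to the transition state of this ring closure with nothing but the drawn structures in hand?

Let us begin with what the forecaster could see, and what stayed hidden. It had the open chain `N[C:7](=[C:1](N)N)/[CH:3]=[CH:4]/N`, the ring `N[C:7]1=[CH:3][C@H:4](N)[C:1]1(N)N`, the list of bonds that change, and the name of the method. It had no energy, no distance and no bond order of the calculation.

The structures themselves say this. C1 carries two amino groups and is doubly bonded to C7, which carries one amino group. C7 is joined to C3, and C3 is doubly bonded to C4, which carries the remaining amino group. In the product the new bond C1-C4 closes a ring of four carbon atoms. C1-C7 drops to a single bond, C7-C3 rises to a double bond, and C3-C4 drops to a single bond. Nothing breaks, and C4 becomes a stereocentre.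

From there the forecaster reasoned toward a barrier. It thought that the two amino groups on C1 and the one on C4 would polarise the chain between its ends. It expected this polarisation to spread charge over several nitrogen atoms and to make the closure easier than that of a bare diene. Against this, the forecaster argued that building a small ring with nitrogen-bearing carbons at both ends of the new bond should cost energy, so that the barrier would stay high all the same. On the look of the saddle point, the forecaster reasoned that a costly closure should have a transition state close to the product in character. For the length of the forming bond it expected a value inside the contact distance of two carbon atoms, and it guessed toward the short end of its own range.

Now the calculation. The four reacting atoms form a ring at the saddle point, and along the path the bonds change in one stage. To read how far the bonds have come, note that the charges are IAO charges and the bond orders are of Wiberg's kind, in the IAO basis, at B3LYP-D3(BJ)/def2-SVP. The calculation gives a C1-C4 distance of 2.14 Å at the transition state and C1-C4 with a bond order of 0.45. Within the old chain it gives C1-C7 with a bond order of 1.16, C7-C3 with a bond order of 1.49 and C3-C4 with a bond order of 1.25. By the same measure, C1-C4 stands at 47% of its change in bond order.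

For the energies a convention is needed: barriers are counted from the minimum at the reactant end of the path; unless something else is named they are given in electronic energy, in the gas phase, at M06-2X/def2-TZVP//B3LYP-D3(BJ)/def2-SVP. The calculation gives a 34.4 kcal/mol barrier in electronic energy above the minimum at the reactant end of the path at M06-2X/def2-TZVP//B3LYP-D3(BJ)/def2-SVP in the gas phase. For the step as a whole it gives a reaction energy of 9.0 kcal/mol in electronic energy between the minima at the two ends of the path at M06-2X/def2-TZVP//B3LYP-D3(BJ)/def2-SVP in the gas phase.

That leaves the verdicts, item by item. On the length of the new bond: the blind forecast of 2.15 Å for C1-C4 at the transition state came out 0.01 Å too long, which counts as a hit. On the height of the barrier: the blind forecast of 33.0 kcal/mol for the barrier in electronic energy above the minimum at the reactant end of the path at M06-2X/def2-TZVP//B3LYP-D3(BJ)/def2-SVP in the gas phase came out 1.4 kcal/mol too low, which counts as a hit. On the place of the saddle point along the path: the blind forecast that the transition state would be late does not hold: this is a central transition state.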